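`C/[N:7]=[C:9](\c1ccc(F)cc1)[O:4][c:8]1ccccc1`

A: Look at the groups first. N7 bears a methyl group, C9 bears a fluorophenyl ring, and O4 links C9 to the phenyl ring through its ipso carbon C8. The step as drawn is `C/[N:7]=[C:9](\c1ccc(F)cc1)[O:4][c:8]1ccccc1>>C[N:7]([C:9](c1ccc(F)cc1)=[O:4])[c:8]1ccccc1`.

B: Which bonds change?

A: C8-N7 forms and C8-O4 breaks, so the phenyl ring moves from O4 to N7. O4-C9 rises to a double bond and C9-N7 drops to a single bond.

B: What then sits on N7 on the right-hand side?

A: The methyl group, the phenyl ring and C9, which still bears the fluorophenyl ring. As drawn, from left to right, this step is a Chapman rearrangement.

B: What would one expect from the structures alone?

A: The forecaster reasoned that N7 would attack C8 through a cyclic arrangement of N7, C9, O4 and C8. It judged that this arrangement would be costly. It expected the new carbonyl bond to repay part of that cost. It reasoned that the fluorine would be too remote from C8 to do much. It thought that the unsubstituted phenyl ring would offer no particular help at C8.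

B: And the sequence of bond changes?

A: The forecaster argued that the attack on C8 would organise the transition state. It expected C8-N7 to change before C8-O4. It expected the path to run in two stages. The forecaster expected a single central transition state between those two events.

B: Good. Now the calculation.

A: For its energies, energies are given in electronic energy at B3LYP-D3(BJ)/def2-SVP in the gas phase, unless something else is named, and a barrier is counted from the minimum at the reactant end of the path. Throughout, the bond orders are of Wiberg's kind, in the IAO basis.

B: Where does the transition state lie?

A: The transition state lies at 46% of the stretch of the path in which the bonds change. On its place along the path, the blind forecast that the transition state would be central holds: judged by how far the bond changes have come, the transition state is central.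

B: How do C8-N7 and C8-O4 stand at that point, and how high is it?

A: At 46% of the stretch of the path in which the bonds change the electronic energy at B3LYP-D3(BJ)/def2-SVP in the gas phase is 39.4 kcal/mol above the minimum at the reactant end of the path, with C8-N7 at 1.82 Å (bond order 0.51), C8-O4 at 1.69 Å (0.58). The calculation gives a barrier in electronic energy above the minimum at the reactant end of the path at B3LYP-D3(BJ)/def2-SVP in the gas phase that comes to 39.4 kcal/mol. Beside it stands a barrier in electronic energy above the minimum at the reactant end of the path at ωB97M-V/def2-TZVP//B3LYP-D3(BJ)/def2-SVP in the gas phase that comes to 40.3 kcal/mol. On the height, the blind forecast of 38.0 kcal/mol for the barrier in electronic energy above the minimum at the reactant end of the path at B3LYP-D3(BJ)/def2-SVP in the gas phase lies 1.4 kcal/mol under the calculated value and counts as a hit.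

B: Do the two bonds change together or one after the other?

A: The blind forecast that C8-N7 would change before C8-O4 along the path has the numbers leaning in its favour: they put C8-N7 ahead, though not by enough on every measure for a firm call. C8-N7 reaches half of its change at 46% of the stretch of the path in which the bonds change, and C8-O4 reaches half of its change at 52% of that stretch.

B: What shape has the path as a whole?

A: The blind forecast that the path would run in two stages does not hold: the path has a single stage.

B: Where do C8-N7 and C8-O4 stand at the last point of that stretch?

A: At 96% of the stretch of the path in which the bonds change the electronic energy at B3LYP-D3(BJ)/def2-SVP in the gas phase is 4.6 kcal/mol above the minimum at the reactant end of the path, with C8-N7 at 1.49 Å (bond order 0.94), C8-O4 at 2.19 Å (0.05). The point at 96% of that stretch is not the path's end: its energy stands 22.2 kcal/mol above the minimum at the product end of the path. The step has a -17.6 kcal/mol reaction energy in electronic energy between the minima at the two ends of the path at B3LYP-D3(BJ)/def2-SVP in the gas phase.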